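A: In `C[CH2:3][CH2:5][C:8](N)(O)[CH:7]=O>>N[C:8](O)=[CH2:5].C[CH2:3][CH:7]=O`, what has to happen to the bonds, and how high is the barrier for it?

B: The bonds to make and break are these: C3-C7 forms, C8-C7 breaks and C5-C3 breaks. A carbon-carbon bond forms, two carbon-carbon bonds break and a carbon-carbon single bond becomes a double bond: this step and the other members of its class, steps that start from one molecule, taken from two public data sets and computed anew, share this pattern of bonds. Membership goes by the changing bonds and by which of them share an atom, not by what else the molecule bears; the largest member has 10 non-hydrogen atoms. Now the step itself. The reactant is a single open-chain molecule. C8 bears no hydrogen: its four neighbours are an amino group, a hydroxyl group, C5 and C7. C7 is an aldehyde carbon, with a double bond to its oxygen and with one hydrogen. C5 is a methylene carbon joined to C8 and to C3, and C3 is another methylene carbon, which carries the terminal methyl group. C3, C5, C8 and C7 are the reacting atoms, and at the saddle point they form a ring of four atoms. The products are two molecules. One is `C[CH2:3][CH:7]=O`, an aldehyde with the new bond C3-C7: C7 now bears its oxygen, its hydrogen and C3, and C3 bears the methyl group and C7. The other is `[CH2:5]=[C:8](N)O`, in which C8-C5 rises to a double bond: C8 bears the amino and hydroxyl groups, and C5 is a terminal methylene carbon.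

The two barriers are taken from the minimum at the reactant end of the path; one level serves throughout, B3LYP-D3(BJ)/def2-SVP in the gas phase, for geometries and harmonic frequencies too; in this class one molecule passes through the saddle point. At absolute zero the vibrations still hold energy, the zero-point energy; its change up to the saddle point corrects the electronic barrier. This step's barrier is 87.5 kcal/mol in electronic energy and 85.1 kcal/mol with zero-point energy: a correction of -2.4 kcal/mol. Counted over 406 of the class's steps, the correction has a median of -2.8 kcal/mol; the middle four fifths reach from -3.8 kcal/mol to -2.0 kcal/mol; the step told here lies inside that range. The rule to carry over: electronic barrier less 2.8 kcal/mol gives the barrier with zero-point energy, within 1.0 kcal/mol for at least four in five counted steps. Here: 87.5 kcal/mol less 2.8 kcal/mol leaves 84.7 kcal/mol, against 85.1 kcal/mol computed: 0.4 kcal/mol apart, inside the margin.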